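What has to change in `C[N:1]=[N+:6]=[N-:2].C[C:7]([N+](=O)[O-])=[CH2:4]>>C[N:1]1[N:6]=[N:2][C@:7](C)([N+](=O)[O-])[CH2:4]1`, and how far does its barrier depend on the kind of calculation?

As drawn, from left to right, this step is a 1,3-dipolar cycloaddition of an azide to an alkene.

Two bonds have to be made, N1-C4 and N2-C7, and no bond is drawn as breaking. Take the two molecules in turn. The azide `C[N:1]=[N+:6]=[N-:2]` is methyl azide, a chain of three nitrogens. N1 carries the methyl group and is joined to the middle nitrogen N6 by a double bond, and N6 is joined to N2 by another double bond. Formally N6 carries a positive charge and N2 a negative charge, and N2 has no substituent. The alkene `[CH2:4]=[C:7](C)[N+](=O)[O-]` has its carbon-carbon double bond between C4 and C7. C4 is a methylene end with two hydrogens. C7 carries a methyl group and a nitro group, and it has no hydrogen. The nitro group has formal charges of its own, positive on its nitrogen and negative on one oxygen, and it stays as drawn through the step.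

Now pair the ends of the two molecules. N1, the nitrogen with the methyl group, meets the methylene end C4, and N2, the bare end of the azide, meets the substituted carbon C7. The N1-N6 bond drops to a single bond, and the C4-C7 bond drops to a single bond. The link between N6 and N2 is drawn as a double bond on both sides of the arrow. The product `C[N:1]1[CH2:4][C@@:7](C)([N+](=O)[O-])[N:2]=[N:6]1` holds a new five-membered ring of N1, N6, N2, C7 and C4, and the formal charges of the azide are gone. C7 now bears the methyl group, the nitro group, N2 and C4, and it is drawn as a stereocentre, while N1 bears its methyl group, N6 and C4.

The geometries come from B3LYP-D3(BJ)/def2-SVP; the barriers, electronic energies in the gas phase, count from the separated molecules. 16.7 kcal/mol at B3LYP/def2-SVP, 10.1 kcal/mol at B3LYP-D3(BJ)/def2-SVP: this step's barrier moves by -6.6 kcal/mol between the two. The 443 steps of its class computed alike show -7.8 kcal/mol in the median for that change, eight of ten between -9.4 kcal/mol and -6.3 kcal/mol: this step lies inside that span. For a next step of this class computed alike: add the class's median to the barrier at B3LYP/def2-SVP and allow for 1.6 kcal/mol: so near the sum came to the barrier at B3LYP-D3(BJ)/def2-SVP in eight of ten or more of these steps. On this step itself 16.7 kcal/mol with the median added gives 8.9 kcal/mol, 1.2 kcal/mol from the 10.1 kcal/mol at B3LYP-D3(BJ)/def2-SVP: within that allowance.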